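How far does the barrier of this step depend on the kind of calculation behind it, and what should I allow for on a next step of its class?

Start with what the drawing shows on and next to the reacting atoms: `CN(C)/[CH:4]=[CH:2]/[O:5][CH2:8]/[CH:3]=[CH:9]/C>>CN(C)[C@H:4]([C@@H:9](C)[CH:3]=[CH2:8])[CH:2]=[O:5]`. A dimethylamino group sits on C4, and a methyl group sits on C9. C2 and C3 each carry one hydrogen, C8 is a methylene carbon with two hydrogens, and O5 carries nothing beyond its two carbons. The step drawn here, read from left to right, is a Claisen-type [3,3]-sigmatropic rearrangement of an allyl vinyl or allyl aryl ether, sulfide or amine.

The reactant is one open chain. Read it from the nitrogen: C4 is double-bonded to C2, C2 is bonded to O5, O5 is bonded to C8, C8 is bonded to C3, and C3 is double-bonded to C9. The oxygen therefore links two unsaturated arms, one carrying the dimethylamino group and the other carrying the methyl group.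

Now take the bonds in turn. The new bond C4-C9 forms between the two ends of this six-atom stretch, and O5-C8 breaks. C2-O5 rises to a double bond, and C8-C3 rises to a double bond. C4-C2 drops to a single bond, and C3-C9 drops to a single bond. At the saddle point, C4, C2, O5, C8, C3 and C9 form a ring of six atoms in a chair shape.

The product is again an open chain, now with an aldehyde group at C2 and a vinyl group made of C3 and C8. C4 now bears the dimethylamino group, one hydrogen, the aldehyde carbon C2 and C9. C9 bears the methyl group, one hydrogen, the vinyl carbon C3 and C4, and both centres are drawn with a defined configuration.

On geometries from B3LYP-D3(BJ)/def2-SVP throughout: electronic energies in the gas phase, with barriers from the reactant at its lowest located minimum. This step's barrier is 21.1 kcal/mol at B3LYP-D3(BJ)/def2-SVP and 19.6 kcal/mol at B3LYP-D3(BJ)/def2-TZVP: it moves by -1.5 kcal/mol. In its class, 2,091 steps computed alike, the same change comes to -1.3 kcal/mol in the median and to between -2.2 kcal/mol and -0.1 kcal/mol in eight of ten: this step lies inside that span. In eight of ten or more of these steps the class's median, added to the barrier at B3LYP-D3(BJ)/def2-SVP, gave the barrier at B3LYP-D3(BJ)/def2-TZVP to within 1.2 kcal/mol: on a next step of the class computed alike allow for that much. On this step itself 21.1 kcal/mol with the median added gives 19.8 kcal/mol, 0.2 kcal/mol from the 19.6 kcal/mol at B3LYP-D3(BJ)/def2-TZVP: within that allowance. On the same geometries the more reliable ωB97M-V/def2-TZVP gives this step a barrier of 29.2 kcal/mol.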